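The bonds that have to break in `C[C:9]1=[C:3](C(F)(F)F)[C@H:1]2[O:10][C:8](=O)[C@:6]1(Cl)[CH:4]=[CH:2]2>>O=[C:8]=[O:10].C[c:9]1[c:6](Cl)[cH:4][cH:2][cH:1][c:3]1C(F)(F)F` are C6-C8 and C1-O10, and the drawing holds no bond that forms between two atoms unjoined in the reactant.

The step drawn here, read from left to right, is a retro-Diels-Alder loss of carbon dioxide from the bicyclic adduct of a 2-pyrone and an alkyne.

What is the reactant? It is a bicycle with two bridgehead carbons, C1 and C6. Three bridges of two atoms each run between them. One bridge is C3 and C9, joined by a double bond. A second is C2 and C4, also joined by a double bond. The third is O10 and C8, a single bond between the ring oxygen and a carbonyl carbon. C1 is bonded to O10, C2, C3 and one hydrogen. C6 is bonded to C8, C4, C9 and a chlorine atom.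

What does the step bear at the atoms that react? The chlorine sits on C6, at the carbon end of the breaking C6-C8 bond. C1, at the end of the breaking C1-O10 bond, carries its hydrogen. Next to C1 stands C3, which bears the trifluoromethyl group. Next to C6 stands C9, which bears a methyl group. C2 and C4 carry one hydrogen each, and C8 carries its carbonyl oxygen.

What leaves? C8 departs with both of its oxygens, O10 and the carbonyl oxygen, as carbon dioxide. O10-C8 rises to a double bond, so C8 ends up with two double bonds to oxygen.

What stays behind? The six carbons C1, C2, C4, C6, C9 and C3, in that order around the ring, stay joined and become a benzene ring. C6-C4, C6-C9, C2-C1 and C1-C3 gain double-bond character. C4-C2 and C9-C3, double in the reactant, become ring bonds of the benzene ring. Around that ring the methyl group on C9 stands between the chlorine on C6 and the trifluoromethyl group on C3, while C4, C2 and C1 each hold a hydrogen.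

How many steps does the drawing give for all this? It gives one: both carbon dioxide and the substituted benzene come from the bicycle in the same step.

How far a bond has come means the share that it has made of its change in Wiberg bond order between the path's two ends; energies are electronic, at B3LYP-D3(BJ)/def2-SVP, in the gas phase, counted from the minimum at the reactant end of the path. 14.0 kcal/mol is the barrier, -55.7 kcal/mol the reaction energy. The saddle point in numbers: C6-C8 1.83 Å (bond order 0.57) and C1-O10 1.86 Å (bond order 0.48).

The 372 steps of its class, computed alike, have a median of 39% for how far the two breaking bonds have come at the saddle point, and eight of ten lie between 36% and 41%; here it is 41% on the mean: this step lies at the upper edge of that span, within a point of its end. These steps split at their median reaction energy, -53.4 kcal/mol: the more downhill half has its saddle points at a median of 39%, the other half at 39%: within a point of each other: in this class the two halves do not part; this step is of the more downhill half. Three classes, computed alike and ordered by their median reaction energies, each with that median and, behind it, the median of how far the bonds have come at its saddle points: this step's class, 372 steps: -53.4 kcal/mol, 39%; a Claisen-type [3,3]-sigmatropic rearrangement of an allyl vinyl or allyl aryl ether, sulfide or amine, 2,211 steps: -16.3 kcal/mol, 44%; a loss of dihydrogen from a five-membered ring (a 1,4-elimination across the ring), 189 steps: +10.5 kcal/mol, 47%. Over the steps of this step's class the bond in C6-C8's place is the further along at the saddle point in 0 of every 100, the one in C1-O10's place in 83; in 17 the two are level or no call can be made; for this step no call can be made. Within 3 points of the median of this step's class: there lie eight of ten or more of its steps, and so much a next step of the class has to allow for.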